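`Br[C:4]([CH:6]=[CH2:5])=[CH2:7].O=C[C:2](F)=[CH2:8]`

Six reacting atoms form the ring in which the bonds change: C7, C4, C6 and C5 from the diene `Br[C:4]([CH:6]=[CH2:5])=[CH2:7]`, C2 and C8 from the dienophile `O=C[C:2](F)=[CH2:8]`. What has to be settled before anything else is which end meets which. The diene ends are C5 and C7, and C7 is the one joined to C4, the carbon with the bromine. The dienophile ends are C8, a bare methylene end, and C2, which carries the fluorine and the formyl group. Two pairings are open. The meta pairing, `Br[C:4]([CH:6]=[CH2:5])=[CH2:7].O=C[C:2](F)=[CH2:8]>>O=C[C@:2]1(F)[CH2:7][C:4](Br)=[CH:6][CH2:5][CH2:8]1`, makes the new bonds C5-C8 and C7-C2. The para pairing, `Br[C:4]([CH:6]=[CH2:5])=[CH2:7].O=C[C:2](F)=[CH2:8]>>O=C[C@:2]1(F)[CH2:5][CH:6]=[C:4](Br)[CH2:7][CH2:8]1`, makes the new bonds C5-C2 and C7-C8. On each pairing C6-C4 rises to a double bond, while C5-C6, C4-C7 and C8-C2 each drop to a single bond. Each pairing then goes by two names, exo and endo, with the formyl group as the reference, and that gives four paths: exo meta, exo para, endo meta and endo para.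

A sceptic wants several things answered here. How far has each new bond come at each transition state? How high is each barrier? Does the pairing separate the paths, or the choice of exo or endo? Where does the charge sit? Each of these needs a number.

Begin with the bonds, path by path. Bond orders are Wiberg bond orders in the IAO basis and charges are IAO charges, at B3LYP-D3(BJ)/def2-SVP. On the first path, exo meta, C5-C8 stands at 45% of its change in bond order at the transition state of the exo meta path, and C7-C2 stands at 22% of its change in bond order. The exo para path makes the other pair of bonds: C5-C2 stands at 18% of its change in bond order at the transition state of the exo para path, and C7-C8 stands at 47% of its change in bond order. Does the change of name alter these figures? For the endo meta path, C5-C8 stands at 46% of its change in bond order at the transition state of the endo meta path, and C7-C2 stands at 22% of its change in bond order. Then the endo para path: C5-C2 stands at 18% of its change in bond order at the transition state of the endo para path, and C7-C8 stands at 47% of its change in bond order.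

Now the height of each barrier has to be known. Here the level is ωB97M-V/def2-TZVP//B3LYP-D3(BJ)/def2-SVP in the gas phase, energies are told in electronic energy and a barrier is measured from the separated molecules, save where something else is named. In rising order of the barrier in electronic energy above the separated molecules at ωB97M-V/def2-TZVP//B3LYP-D3(BJ)/def2-SVP in the gas phase: the endo para path, 17.2 kcal/mol, and the exo para path, 17.4 kcal/mol, and the endo meta path, 17.9 kcal/mol, and the exo meta path, 18.1 kcal/mol, about the same. What separates the two para paths? The barrier in electronic energy above the separated molecules at ωB97M-V/def2-TZVP//B3LYP-D3(BJ)/def2-SVP in the gas phase of the endo para path and that of the exo para path lie 0.2 kcal/mol apart, which counts as about the same. Can one of these two be named? In the calculation, the endo para path and the exo para path lie too close to name a winner. And does a change of pairing separate the endo paths? The barrier in electronic energy above the separated molecules at ωB97M-V/def2-TZVP//B3LYP-D3(BJ)/def2-SVP in the gas phase of the endo meta path and that of the endo para path lie 0.7 kcal/mol apart, which counts as about the same. The series as a whole has a range of 0.9 kcal/mol between the lowest and the highest value of the barrier in electronic energy above the separated molecules at ωB97M-V/def2-TZVP//B3LYP-D3(BJ)/def2-SVP in the gas phase in the series.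

What of the products at the far side of these barriers? In rising order of the reaction energy in electronic energy between the separate, relaxed molecules of the two sides at ωB97M-V/def2-TZVP//B3LYP-D3(BJ)/def2-SVP in the gas phase: the endo para path, -50.7 kcal/mol, and the exo para path, -50.7 kcal/mol, and the endo meta path, -50.5 kcal/mol, and the exo meta path, -50.5 kcal/mol, about the same.

That leaves the transition states themselves, one question at a time. Where do they stand along the path? In the calculation, the transition state is early in all four paths. Which new bond has come further on the meta paths? At the transition state of the exo meta path, C7-C2 is less advanced than C5-C8, and at the transition state of the endo meta path, C5-C8 is further along than C7-C2. And on the para paths? At the transition state of the exo para path, C7-C8 is further along than C5-C2, and C7-C8 is further along than C5-C2 at the transition state of the endo para path.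

Where does the charge sit on the diene ends? In rising order of the charge on C5 at the transition state: the endo para path, -0.26 e, and the exo para path, -0.26 e, about the same; the endo meta path, -0.23 e, and the exo meta path, -0.23 e, about the same. The other end gives its own row: in rising order of the charge on C7 at the transition state: the endo meta path, -0.28 e, and the exo meta path, -0.28 e, about the same; the endo para path, -0.25 e, and the exo para path, -0.25 e, about the same. And on the dienophile ends? The exo meta path has a charge of 0.24 e on C2 at the transition state of the exo meta path beside a charge of -0.28 e on C8. The exo para path has a charge of 0.23 e on C2 at the transition state of the exo para path beside a charge of -0.28 e on C8.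

One check remains on the para pair. The calculation also holds a 9.1 kcal/mol barrier in electronic energy above the separated molecules at B3LYP-D3(BJ)/def2-SVP in the gas phase on the endo para path. Beside it stands a 9.6 kcal/mol barrier in electronic energy above the separated molecules at B3LYP-D3(BJ)/def2-SVP in the gas phase on the exo para path.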